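The forecaster could see the two drawn structures, the list of bonds that change, and the method to be used; it could see no energy, no distance and no bond order. The reactant `[H]/[N:1]=[N:3]\[C:5](N)=[CH:4]\N` is an open chain of four reacting atoms, N1, N3, C5 and C4. N1 bears a hydrogen and is doubly bonded to N3, N3 is singly bonded to C5, and C5 is doubly bonded to C4. C5 and C4 each bear an amino group. In the product `N[CH:4]1[NH:1][N:3]=[C:5]1N` the chain has become a ring of four atoms. C4-N1 forms. C5-C4 drops to a single bond, C5-N3 rises to a double bond, and N3-N1 drops to a single bond. N1 keeps its hydrogen throughout, so no atom has to migrate.

The forecaster reasoned that the amino group on C4 should push the carbon toward N1, and that the amino group on C5 should support the developing double bond to N3. Against this, it reasoned that the closure would give up the conjugation of the open chain and would pyramidalize both C4 and N1. The forecaster argued that the new bond would have to form across a geometry poor for orbital overlap while the pi system twists, and that the barrier should therefore be high. The forecaster judged that the two amino groups and the lone pair on N1 would take something off that height. The forecaster assumed that the small ring would cost energy, and it inferred that the transition state should come late and look like the product. The ring was expected to be almost closed at the saddle point, with the new bond stretched beyond its final length yet still within bonding range.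

The calculation locates one saddle point in which the reacting atoms form a ring of four, with a single imaginary frequency of 517i cm-1, and the path has a single stage. Its geometry shows C4-N1 measuring 2.12 Å at the transition state, against C4-N1 measuring 1.52 Å at the product end of the path. For the electronic side, bond orders are Wiberg bond orders in the IAO basis and charges are IAO charges, at B3LYP-D3(BJ)/def2-SVP. The calculation gives a bond order of 0.53 for C4-N1 at the transition state, and C4-N1 has made 51% of its change in bond order. The other three bonds of the ring stand between their drawn values, with a bond order of 1.13 for C5-C4, a bond order of 1.59 for C5-N3 and a bond order of 1.24 for N3-N1. The charges at the two ends of the new bond come next: the calculation gives a charge of -0.27 e on N1 at the reactant end of the path and a charge of -0.06 e on C4. At the saddle point it gives a charge of -0.38 e on N1 at the transition state and a charge of -0.06 e on C4.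

The question of height remains, and its convention comes with it: unless something else is named, an energy here is an electronic energy at ωB97M-V/def2-TZVP on geometries from B3LYP-D3(BJ)/def2-SVP in the gas phase, and a barrier is counted from the minimum at the reactant end of the path. The calculation gives a barrier of 28.9 kcal/mol in electronic energy above the minimum at the reactant end of the path at ωB97M-V/def2-TZVP//B3LYP-D3(BJ)/def2-SVP in the gas phase. For the balance between chain and ring it gives a reaction energy of -2.7 kcal/mol in electronic energy between the minima at the two ends of the path at ωB97M-V/def2-TZVP//B3LYP-D3(BJ)/def2-SVP in the gas phase. At this level and between these minima, the forecaster's assumption that closing the ring would cost energy does not hold.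

The verdicts go item by item. On the length of the new bond, the blind forecast of 1.95 Å for C4-N1 at the transition state came out 0.17 Å too short. On the place of the saddle point along the path, the blind forecast that the transition state would be late does not hold: the saddle point is central. On the height, the blind forecast of 38.0 kcal/mol for the barrier in electronic energy above the minimum at the reactant end of the path at ωB97M-V/def2-TZVP//B3LYP-D3(BJ)/def2-SVP in the gas phase came out 9.1 kcal/mol too high.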